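`CC[N:1]=[N+:5]=[N-:2].C1COC([C:3]#[N:6])O1`

Which bonds have to be made and which broken among the labelled atoms N1, N5, N2, C3 and N6 is read from `CC[N:1]=[N+:5]=[N-:2].C1COC([C:3]#[N:6])O1>>CC[n:1]1[n:5][n:2][n:6][c:3]1C1OCCO1`. As drawn, from left to right, this step is a 1,3-dipolar cycloaddition of an organic azide to a cyano group. Ethyl azide, `CC[N:1]=[N+:5]=[N-:2]`, is a chain of three nitrogens: N1 at the substituted end, N5 in the middle with a formal positive charge, and N2 at the free end with a formal negative charge. Its partner, `[N:6]#[C:3]C1OCCO1`, is a nitrile built on a dioxolane, a ring of five atoms with two oxygens and two methylene carbons; the fifth ring atom stands between the oxygens and bears the cyano group, in which C3 is triple-bonded to N6. The single product, `CC[n:1]1[n:5][n:2][n:6][c:3]1C1OCCO1`, is a tetrazole, a ring of five atoms in the sequence N1, N5, N2, N6, C3, with four nitrogens, one carbon and no formal charge. Two bonds are new on the product side: N1-C3 joins the substituted azide end to the nitrile carbon, and N2-N6 joins the free azide end to the nitrile nitrogen. The triple bond C3-N6 is lost as a triple bond, and the azide chain loses one of its two drawn double bonds, N1-N5, while N5-N2 stays double in the tetrazole's Kekulé form; each of these atom pairs stays linked in the aromatic ring. At the reacting atoms, N1 carries the ethyl group through its methylene carbon, and C3 carries the dioxolane through the ring carbon that also bears one hydrogen.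

The geometries come from B3LYP-D3(BJ)/def2-SVP and stay the same at both levels; a reaction energy is the difference between the separate, relaxed molecules of the two sides; the comparison is of electronic energies in the gas phase. This step's reaction energy reads -34.5 kcal/mol at M06-2X/def2-TZVP and -37.6 kcal/mol at ωB97M-V/def2-TZVP: a shift of -3.1 kcal/mol. In this class, with 31 steps counted, the shift has its median at -3.2 kcal/mol; -4.2 kcal/mol to -2.4 kcal/mol holds eight of ten; this step is not among those counted; it lies inside that span. On a further step of the class, take 3.2 kcal/mol off its reaction energy at M06-2X/def2-TZVP to estimate the one at ωB97M-V/def2-TZVP, give or take 1.0 kcal/mol (how far that span reaches from its median); the margin is on the shift between the two levels alone, not on how accurate either level is. This step by the rule: -34.5 kcal/mol less 3.2 kcal/mol comes to -37.7 kcal/mol; the value computed at ωB97M-V/def2-TZVP is -37.6 kcal/mol; the difference, 0.1 kcal/mol, is inside the margin; the rule aside, 3.1 kcal/mol separates the value at M06-2X/def2-TZVP from the value at ωB97M-V/def2-TZVP.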